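`O[c:3]1[nH][nH:7][c:9](=[O:1])[cH:4]1`

Two bonds change partners in this step: N7-C3 forms and N7-C9 breaks. The reactant `O[c:3]1[nH][nH:7][c:9](=[O:1])[cH:4]1` is a five-membered ring in which N7 is joined to the carbonyl carbon C9 and to the other ring nitrogen; that nitrogen in turn is joined to C3, the carbon bearing the hydroxyl group, and C4 links C3 to C9. When N7 leaves C9 and attaches to C3, the five-membered ring opens and a three-membered ring of C3 and the two nitrogens closes. The product `O[C:3]1([CH:4]=[C:9]=[O:1])N[NH:7]1` carries this small ring on C3, still with its hydroxyl group, next to a side chain made of C4, C9 and O1. In the drawn structures C3-C4 drops to a single bond and C9-C4 rises to a double bond, so C9 ends up doubly bonded to C4 on one side and to O1 on the other. At the saddle point the reacting atoms form a ring of four atoms. The saddle point and the minima on both sides of it were optimised at B3LYP-D3(BJ)/def2-SVP, and every other level is a single point on those geometries.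

How high is the barrier for this exchange of bonds, and how much does the number move when the level changes? For the convention, energies are given in electronic energy at B3LYP-D3(BJ)/def2-SVP in the gas phase, unless something else is named, and a barrier is counted from the minimum at the reactant end of the path. The calculation gives the following barriers: on the geometries optimised at B3LYP-D3(BJ)/def2-SVP, the saddle point's and those of the minima on both sides, the barrier in electronic energy above the minimum at the reactant end of the path in the gas phase comes to 82.4 kcal/mol at B3LYP-D3(BJ)/def2-SVP, 82.3 kcal/mol at B3LYP/def2-SVP, 82.0 kcal/mol at M06-2X/def2-TZVP and 80.2 kcal/mol at ωB97M-V/def2-TZVP.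

The reaction energies are taken in the same order of levels. At the geometry's own level the calculation gives a reaction energy of 53.3 kcal/mol in electronic energy between the minima at the two ends of the path at B3LYP-D3(BJ)/def2-SVP in the gas phase. With the dispersion term left out it gives a reaction energy of 52.9 kcal/mol in electronic energy between the minima at the two ends of the path at B3LYP/def2-SVP//B3LYP-D3(BJ)/def2-SVP in the gas phase. The next level gives a reaction energy of 46.5 kcal/mol in electronic energy between the minima at the two ends of the path at M06-2X/def2-TZVP//B3LYP-D3(BJ)/def2-SVP in the gas phase. The fourth level gives a reaction energy of 47.9 kcal/mol in electronic energy between the minima at the two ends of the path at ωB97M-V/def2-TZVP//B3LYP-D3(BJ)/def2-SVP in the gas phase.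

What remains is the size of each shift in the barrier against the geometry's own level. As for the dispersion term, at B3LYP-D3(BJ)/def2-SVP, in electronic energy, the D3(BJ) dispersion term moves the barrier, counted from the minimum at the reactant end of the path, by 0.1 kcal/mol, which counts as about the same. For the next level, set against B3LYP-D3(BJ)/def2-SVP, M06-2X/def2-TZVP//B3LYP-D3(BJ)/def2-SVP moves the barrier, counted from the minimum at the reactant end of the path, by 0.4 kcal/mol, which counts as about the same, both in electronic energy in the gas phase. For the fourth level, set against B3LYP-D3(BJ)/def2-SVP, ωB97M-V/def2-TZVP//B3LYP-D3(BJ)/def2-SVP lowers the barrier, counted from the minimum at the reactant end of the path, by 2.2 kcal/mol, both in electronic energy in the gas phase.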